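Question: how high is the barrier for the addition of `[O-][N+]#CCl` to `C=CC(=O)OC(C)C`, and on what does the quoted number depend?

Start from the groups around the reacting atoms. In `Cl[C:2]#[N+:3][O-:6]` the carbon C2 carries a chlorine atom and is triply bonded to N3, which bears the formal positive charge, while O6 bears the formal negative charge. In `CC(C)OC(=O)[CH:4]=[CH2:7]` the carbon C4 carries the isopropyl ester group and C7 is an unsubstituted methylene end. Two bonds form: C2-C7 forms and O6-C4 forms. The product `CC(C)OC(=O)[C@H:4]1[O:6][N:3]=[C:2](Cl)[CH2:7]1` is therefore a ring of five atoms with the ester group on the carbon next to oxygen. As drawn, C2-N3 drops to a double bond and C7-C4 drops to a single bond. At the saddle point the reacting atoms form a ring of five atoms, with the ester carbonyl group s-cis to the reacting C7-C4 double bond.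

The forecaster reasoned that the chlorine atom should make the dipole a fairly good electrophile toward this alkene. It reasoned that a monosubstituted alkene would put few obstacles in the way of the approach, so that the barrier should come out in the usual range for additions of this kind. The forecaster argued that two pi bonds would be traded for two sigma bonds in a stable ring, so that the step should release a great deal of energy.

A convention comes before any energy: unless something else is named, an energy here is an electronic energy at ωB97M-V/def2-TZVP on geometries from B3LYP-D3(BJ)/def2-SVP in the gas phase, and a barrier is counted from the separated molecules. With that zero the saddle point has a barrier in electronic energy above the separated molecules at ωB97M-V/def2-TZVP//B3LYP-D3(BJ)/def2-SVP in the gas phase that comes to 6.1 kcal/mol. On the height of the climb, the blind forecast of 12.0 kcal/mol for the barrier in electronic energy above the separated molecules at ωB97M-V/def2-TZVP//B3LYP-D3(BJ)/def2-SVP in the gas phase came out 5.9 kcal/mol too high. Across the whole step the calculation finds a -58.2 kcal/mol reaction energy in electronic energy between the separate, relaxed molecules of the two sides at ωB97M-V/def2-TZVP//B3LYP-D3(BJ)/def2-SVP in the gas phase. The blind forecast of -45.0 kcal/mol for the reaction energy in electronic energy between the separate, relaxed molecules of the two sides at ωB97M-V/def2-TZVP//B3LYP-D3(BJ)/def2-SVP in the gas phase came out 13.2 kcal/mol too high.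

Next, the starting point of the count. The two partners form a complex, and from it the same saddle point shows a barrier in electronic energy above the complex of the two partners at ωB97M-V/def2-TZVP//B3LYP-D3(BJ)/def2-SVP in the gas phase that comes to 10.8 kcal/mol. At the level of the geometries, counted from the complex of the two partners the barrier in electronic energy at B3LYP-D3(BJ)/def2-SVP in the gas phase is 7.4 kcal/mol higher than counted from the separated molecules. One caution: in a basis of this size each partner borrows the other's basis functions once the two are close, which lowers the complex and the transition state by a few kcal/mol against the separated molecules (basis-set superposition).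

Then the level of theory, on unchanged geometries: with the saddle point and the minima on both sides kept as optimised at B3LYP-D3(BJ)/def2-SVP, the barrier in electronic energy above the separated molecules in the gas phase comes to 1.1 kcal/mol at B3LYP-D3(BJ)/def2-SVP, 5.7 kcal/mol at B3LYP/6-31G(d), 3.8 kcal/mol at PBE0-D3(BJ)/def2-TZVP, 8.1 kcal/mol at ωB97X-D/def2-TZVP and 6.1 kcal/mol at ωB97M-V/def2-TZVP. Expressed as a shift, set against B3LYP-D3(BJ)/def2-SVP, ωB97X-D/def2-TZVP//B3LYP-D3(BJ)/def2-SVP raises the barrier, counted from the separated molecules, by 7.0 kcal/mol, both in electronic energy in the gas phase. For the second hybrid functional, set against B3LYP-D3(BJ)/def2-SVP, PBE0-D3(BJ)/def2-TZVP//B3LYP-D3(BJ)/def2-SVP raises the barrier, counted from the separated molecules, by 2.7 kcal/mol, both in electronic energy in the gas phase.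

The medium comes at the end. For the polar solvent, going from the gas phase to a conductor-like polarizable continuum model of acetonitrile at B3LYP-D3(BJ)/def2-SVP, in electronic energy, raises the barrier, counted from the separated molecules, by 1.4 kcal/mol, whereas going from the gas phase to the SMD (solvation model based on density) continuum model of acetonitrile at B3LYP-D3(BJ)/def2-SVP, in electronic energy, moves the barrier, counted from the separated molecules, by 0.2 kcal/mol, which counts as about the same. For the other solvent, going from the gas phase to the SMD (solvation model based on density) continuum model of toluene at B3LYP-D3(BJ)/def2-SVP, in electronic energy, moves the barrier, counted from the separated molecules, by 0.3 kcal/mol, which counts as about the same.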